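`C/[CH:4]=[CH:2]/[CH:9]=[CH:8]/C=O.FC(F)C[CH:1]=[O:7]`

Three groups stand at the reacting atoms as drawn. C8, one end of the diene, carries a formyl group, and C4, the other end, carries a methyl group. C1, the carbonyl carbon of the second aldehyde, carries a difluoroethyl group, whose two fluorines stand on the second carbon away from C1. The reaction as drawn is `C/[CH:4]=[CH:2]/[CH:9]=[CH:8]/C=O.FC(F)C[CH:1]=[O:7]>>C[C@@H:4]1[CH:2]=[CH:9][C@H:8](C=O)[C@H:1](CC(F)F)[O:7]1`.

As drawn, from left to right, this step is a hetero-Diels-Alder reaction of a diene with a heterodienophile.

C8-C1 and C4-O7 are the two new bonds, and they close a six-membered ring that holds O7. C1-O7 drops to a single bond, C2-C4 and C8-C9 drop to single bonds, and C9-C2 rises to a double bond. The path under discussion runs through the endo transition state.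

From these structures one would expect a poor electronic pairing. The forecaster reasoned that the formyl group would drain electron density from C8, the terminus that had to attack C1. It argued that a carbonyl pi bond would be a reluctant partner for a plain carbon diene in the absence of a Lewis acid. The forecaster judged both partners electron-poor, and it reasoned that neither frontier orbital gap would be small. The forecaster pictured a trade of two pi bonds for two sigma bonds. It thought the strong carbonyl pi bond would make the net gain smaller than in an all-carbon cycloaddition. It reasoned that conjugation of the diene with its formyl group would be lost at C8. It concluded that the step would release energy.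

The first question is how high the step climbs. Unless something else is named, barriers are counted from the separated molecules and given in electronic energy, in the gas phase, at ωB97M-V/def2-TZVP//B3LYP-D3(BJ)/def2-SVP. The calculation finds a barrier that comes to 23.0 kcal/mol in electronic energy above the separated molecules at ωB97M-V/def2-TZVP//B3LYP-D3(BJ)/def2-SVP in the gas phase. Where that climb is concerned, the blind forecast of 31.0 kcal/mol for the barrier in electronic energy above the separated molecules at ωB97M-V/def2-TZVP//B3LYP-D3(BJ)/def2-SVP in the gas phase came out 8.0 kcal/mol too high.

The same saddle point can be quoted at other levels. With the saddle point and the minima on both sides kept as optimised at B3LYP-D3(BJ)/def2-SVP, the barrier in electronic energy above the separated molecules in the gas phase comes to 17.1 kcal/mol at B3LYP-D3(BJ)/def2-SVP, 21.5 kcal/mol at M06-2X/6-311+G(d,p), 23.5 kcal/mol at M06-2X/def2-TZVP, 20.0 kcal/mol at ωB97X-D/def2-SVP and 23.0 kcal/mol at ωB97M-V/def2-TZVP. Each of these can be set against the level that supplied the geometries. Going from B3LYP-D3(BJ)/def2-SVP to ωB97X-D/def2-SVP//B3LYP-D3(BJ)/def2-SVP, in electronic energy in the gas phase, raises the barrier, counted from the separated molecules, by 2.9 kcal/mol. Likewise, going from B3LYP-D3(BJ)/def2-SVP to M06-2X/6-311+G(d,p)//B3LYP-D3(BJ)/def2-SVP, in electronic energy in the gas phase, raises the barrier, counted from the separated molecules, by 4.4 kcal/mol. The last comparison has the same form: going from B3LYP-D3(BJ)/def2-SVP to M06-2X/def2-TZVP//B3LYP-D3(BJ)/def2-SVP, in electronic energy in the gas phase, raises the barrier, counted from the separated molecules, by 6.4 kcal/mol.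

What remains is where the step leads. The step closes with a reaction energy of -15.4 kcal/mol in electronic energy between the minima at the two ends of the path at ωB97M-V/def2-TZVP//B3LYP-D3(BJ)/def2-SVP in the gas phase. The same path carries a reaction energy of -10.2 kcal/mol in electronic energy between the minima at the two ends of the path at B3LYP-D3(BJ)/def2-SVP in the gas phase. The calculation also reports a reaction energy of -25.5 kcal/mol in electronic energy between the separate, relaxed molecules of the two sides at ωB97M-V/def2-TZVP//B3LYP-D3(BJ)/def2-SVP in the gas phase. On the energy of the whole step, the blind forecast of -14.0 kcal/mol for the reaction energy in electronic energy between the separate, relaxed molecules of the two sides at ωB97M-V/def2-TZVP//B3LYP-D3(BJ)/def2-SVP in the gas phase came out 11.5 kcal/mol too high.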